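`C[CH:2]=[C:1]=O.N[C:6](O)=[O:8]`

Start with the groups on the reacting atoms, a methyl group on C2 and an amino group and a hydroxyl group on C6, as you can read them in `C[CH:2]=[C:1]=O.N[C:6](O)=[O:8]>>C[C@H:2]1[C:1](=O)[O:8][C@@:6]1(N)O`. The class of this step gathers steps that start from two molecules, drawn from a public data set and recomputed alike, in each of which, as here, a carbon-carbon bond forms, a carbon-oxygen bond forms, a carbon-carbon double bond becomes a single bond and a carbon-oxygen double bond becomes a single bond. The class takes in which changing bonds share an atom and leaves out all else in a structure; in size the members go up to 10 non-hydrogen atoms. What are the two molecules? The one on the left is a ketene: C2 carries that methyl group and one hydrogen and is double-bonded to C1, and C1 is double-bonded in turn to its own oxygen. The one on the right is carbamic acid, where C6 carries the amino group and the hydroxyl group and is double-bonded to O8. Which bonds change, then? C2-C6 forms, joining the two molecules at carbon, and C1-O8 forms, joining them at oxygen. C2-C1 drops to a single bond, and C6-O8 drops to a single bond. At the saddle point C1, C2, C6 and O8 make up a ring of four atoms. And what do you get at the end? You get a lactone with a four-membered ring. In it C6 bears the amino group, the hydroxyl group, O8 and C2, C2 bears the methyl group, one hydrogen, C1 and C6, and C1 is the carbonyl carbon of the ester link to O8. Electronic energies in the gas phase, barriers from the separated molecules; both levels on geometries from B3LYP-D3(BJ)/def2-SVP. At B3LYP/def2-SVP this step's barrier is 32.5 kcal/mol, at B3LYP-D3(BJ)/def2-SVP 27.7 kcal/mol: a move by -4.8 kcal/mol. Over 193 steps of the class, computed alike, that change has a median of -5.7 kcal/mol; its middle eight tenths run from -7.1 kcal/mol to -4.8 kcal/mol: this step lies at the upper edge of that span. For a next step of this class computed alike, add the class's median to its barrier at B3LYP/def2-SVP and allow 1.4 kcal/mol either way for the barrier at B3LYP-D3(BJ)/def2-SVP: of the steps counted, eight of ten or more bear that out. For this step the sum of 32.5 kcal/mol and the median is 26.8 kcal/mol; the barrier at B3LYP-D3(BJ)/def2-SVP is 27.7 kcal/mol, 0.9 kcal/mol away, within the allowance; without the median the distance is 4.8 kcal/mol. This step is one of the 193 steps counted.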